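Read from the drawing, `c1ccc([N+:2](=[CH2:4])[O-:8])cc1.C[C:7]#[C:3]Br>>C[C:7]1=[C:3](Br)[O:8][N:2](c2ccccc2)[CH2:4]1` has a phenyl group on N2, the nitrogen that joins the reacting atoms O8 and C4, a methyl group on C7 and a bromine atom on C3. As drawn, from left to right, this step is a 1,3-dipolar cycloaddition of a nitrone to an alkyne. The nitrone `[CH2:4]=[N+:2]([O-:8])c1ccccc1` offers a chain of three atoms: C4 is a methylene end, doubly bonded to N2, and O8 is singly bonded to N2. The formal positive charge stands on N2 and the formal negative charge on O8. The alkyne `C[C:7]#[C:3]Br` offers two atoms, C7 and C3, joined by a triple bond. The product `C[C:7]1=[C:3](Br)[O:8][N:2](c2ccccc2)[CH2:4]1` is one neutral molecule built on a ring of five atoms, with oxygen and nitrogen as neighbours. On the product side two bonds are new: C4-C7 joins the methylene end to the carbon that bears the methyl group, and O8-C3 joins the oxygen to the carbon that bears the bromine. No connection between atoms is gone. What is gone is the double bond of the nitrone, as C4-N2 drops to a single bond, and the triple bond of the alkyne, as C7-C3 is a double bond in the ring. In the product, C3 carries oxygen and bromine on one ring carbon, and C4 keeps its two hydrogens. A reaction energy is the difference between the separate, relaxed molecules of the two sides; the geometries come from B3LYP-D3(BJ)/def2-SVP and stay the same at both levels; the comparison is of electronic energies in the gas phase. For this step the calculation gives a reaction energy of -53.0 kcal/mol at M06-2X/def2-TZVP and of -56.2 kcal/mol at ωB97M-V/def2-TZVP, a shift of -3.2 kcal/mol. For this class (416 counted steps), the shift has its median at -2.8 kcal/mol; -3.7 kcal/mol to -1.9 kcal/mol holds eight of ten; this step, one of those counted, lies inside that span. As to a further step of the class, take 2.8 kcal/mol off the value at M06-2X/def2-TZVP, and the result estimates its reaction energy at ωB97M-V/def2-TZVP, usually to within 0.9 kcal/mol, as far as that span reaches from the median; such a margin covers the move from one level to the other and says nothing of the error left at the second. On this step: -53.0 kcal/mol less 2.8 kcal/mol gives -55.8 kcal/mol, where ωB97M-V/def2-TZVP gives -56.2 kcal/mol, a gap of 0.4 kcal/mol, inside the margin.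

How often such an estimate holds was counted on some computed cases of the class; for further cases it may hold less often.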